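The bonds to be made and broken stand in `Clc1ccccc1-c1ccc([C:1]2=[CH:3][C:10](=[O:2])[C:6](=[O:7])[O:4]2)cc1>>Clc1ccccc1-c1ccc([C:1]([CH:3]=[C:10]=[O:2])=[O:4])cc1.[C-:6]#[O+:7]`: O4-C6 and C6-C10 break, and every other change is one of bond order between atoms already joined. As drawn, from left to right, this step is a loss of carbon monoxide from a furan-2,3-dione to an alpha-oxoketene. The reactant `[O:2]=[C:10]1[CH:3]=[C:1](c2ccc(-c3ccccc3Cl)cc2)[O:4][C:6]1=[O:7]` holds a five-membered ring of C1, C3, C10, C6 and O4. C1 carries the aryl substituent, a phenyl ring that bears, para to C1, a second phenyl ring with a chlorine ortho to the bond between the two rings. Within the ring, C1 is joined to O4 by a single bond and to C3 by a double bond, and C3 bears one hydrogen. C10 is a ketone carbon with its oxygen O2, and C6 is the lactone carbonyl carbon with its oxygen O7, bonded to both C10 and O4. Breaking O4-C6 opens the ring, and O4 then stands on C1 alone. O4-C1 rises to a double bond, the aryl ketone group of the product `[O:2]=[C:10]=[CH:3][C:1](=[O:4])c1ccc(-c2ccccc2Cl)cc1`. C3-C1 drops to a single bond, and C10-C3 rises to a double bond, which gives the ketene unit of C3, C10 and O2. Breaking C6-C10 releases C6 and O7 as `[C-:6]#[O+:7]`, drawn with a triple bond, a formal negative charge on C6 and a formal positive charge on O7.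

The barriers told here are electronic energies, all at B3LYP-D3(BJ)/def2-SVP; a barrier is counted from the reactant at its lowest located minimum; no structure was relaxed in a solvent model: each such model acts on the gas-phase geometries as they are. For this step a barrier of 28.8 kcal/mol in the gas phase stands beside one of 32.1 kcal/mol in a conductor-like polarizable continuum model of acetonitrile: a change of +3.3 kcal/mol. With 368 steps of this class counted, this change of medium moves the barrier by +3.1 kcal/mol in the median; +1.8 kcal/mol to +3.7 kcal/mol covers eight of ten steps; this step, itself counted, lies within that span. For a further step that belongs to this class, the estimate of the barrier in the conductor-like model of acetonitrile is the value in the gas phase plus 3.1 kcal/mol, plus or minus 1.3 kcal/mol, the farthest that the span runs from its median; what the margin covers is the shift's spread among the counted steps, not a model's error. Worked through for this step, 28.8 kcal/mol plus 3.1 kcal/mol equals 31.9 kcal/mol, and the calculation in the conductor-like model of acetonitrile has 32.1 kcal/mol, so that 0.2 kcal/mol lies between the two, inside the margin; without the 3.1 kcal/mol of the rule the gap is 3.3 kcal/mol.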